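I start with what is drawn. The first molecule is `COC(=O)[CH:8]=[N+:1]=[N-:3]`. C8 carries one hydrogen and the ester group. It is double-bonded to N1, which is double-bonded to the terminal N3. N1 bears the formal plus charge and N3 the formal minus charge. One end of this three-atom unit is a substituted carbon, and the other end is a bare nitrogen.

The second molecule is `Clc1ccc(C[C:6]#[CH:4])cc1`. C4 is the terminal alkyne carbon and keeps its hydrogen. C6 is the inner alkyne carbon and carries a methylene group, and that group leads to a chlorophenyl ring.

Two ends meet two ends, and that can happen in two ways. I write one way as `COC(=O)[CH:8]=[N+:1]=[N-:3].Clc1ccc(C[C:6]#[CH:4])cc1>>COC(=O)[C@H:8]1[N:1]=[N:3][CH:4]=[C:6]1Cc1ccc(Cl)cc1`. Here C8-C6 forms and N3-C4 forms. I call this the substituted carbon at carbon path, with C6 bonded to C8. I write the other way as `COC(=O)[CH:8]=[N+:1]=[N-:3].Clc1ccc(C[C:6]#[CH:4])cc1>>COC(=O)[C@@H:8]1[N:1]=[N:3][C:6](Cc2ccc(Cl)cc2)=[CH:4]1`. Here C8-C4 forms and N3-C6 forms. I call this the substituted carbon at nitrogen path, with C6 bonded to N3. On both paths C8-N1 drops to a single bond. C4-C6 is drawn triple on the left and double on the right. A ring of five atoms closes, made of C8, N1, N3 and the two alkyne carbons.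

Which way should it go from the structures alone? The forecaster reasoned that C8 was the nucleophilic end and N3 the electrophilic end. It judged that the alkyne was an ordinary one, with no strong acceptor on it. The forecaster expected that the filled orbital of the three-atom unit would meet the empty orbital of the alkyne. It reasoned that this empty orbital would be concentrated on C4, which is probably mistaken, as an alkyl group tends to leave that orbital about evenly shared or slightly larger on C6. The forecaster thought that C8 should pair with C4 and N3 with C6. The forecaster argued that C8 on C6 would push the ester group against the benzylic methylene group. The forecaster expected that the substituted carbon at nitrogen path would have the lower barrier, and it guessed a size for the gap.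

What follows is electronic energy at ωB97M-V/def2-TZVP on geometries from B3LYP-D3(BJ)/def2-SVP in the gas phase, with each barrier counted from the separated molecules, wherever nothing else is named. As to the order of the two barriers, the blind forecast that the substituted carbon at nitrogen path would have the lower barrier does not hold: the barrier in electronic energy above the separated molecules at ωB97M-V/def2-TZVP//B3LYP-D3(BJ)/def2-SVP in the gas phase on the substituted carbon at nitrogen path, 19.2 kcal/mol, is higher than that on the substituted carbon at carbon path, 17.7 kcal/mol. The blind forecast of 2.5 kcal/mol for the gap by which the substituted carbon at nitrogen path would lie below the other, both barriers taken in electronic energy above the separated molecules at ωB97M-V/def2-TZVP//B3LYP-D3(BJ)/def2-SVP in the gas phase, came out 4.0 kcal/mol too large.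

Now I fix the gap itself. The barrier in electronic energy above the separated molecules at ωB97M-V/def2-TZVP//B3LYP-D3(BJ)/def2-SVP in the gas phase of the substituted carbon at carbon path lies 1.5 kcal/mol below that of the substituted carbon at nitrogen path. The substituted carbon at carbon path is favoured over the substituted carbon at nitrogen path, of the paths computed.

Next I go to the two saddle points. Each has a ring of five reacting atoms, and each is s-trans at the ester group. I need to say what my charges and bond orders mean. The bond orders are of Wiberg's kind, in the IAO basis and the charges are IAO charges, at B3LYP-D3(BJ)/def2-SVP. I begin with where each saddle point stands on its path. The transition state is early in both paths. I check what the two share. The two paths are about the same in the mean share of their change in bond order that the two forming bonds have made, the charge on C8 and the synchronicity, all at the transition state.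

What differs, then? I look at three of the ring atoms that form the new bonds. The substituted carbon at carbon path has N3 with a charge of -0.05 e at the transition state of the substituted carbon at carbon path, C6 with a charge of -0.04 e and C4 with a charge of -0.25 e. The substituted carbon at nitrogen path has N3 with a charge of -0.08 e at the transition state of the substituted carbon at nitrogen path, C4 with a charge of -0.23 e and C6 with a charge of -0.05 e. I set N3 beside N3. The charge on N3 at the transition state of the substituted carbon at carbon path, -0.05 e, is more positive than that at the transition state of the substituted carbon at nitrogen path, -0.08 e.

Now I turn to the two drawn products. The reaction energy in electronic energy between the separate, relaxed molecules of the two sides at ωB97M-V/def2-TZVP//B3LYP-D3(BJ)/def2-SVP in the gas phase on the substituted carbon at carbon path, -50.2 kcal/mol, is lower than that on the substituted carbon at nitrogen path, -49.0 kcal/mol.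

I take one more reading of the same two saddle points. The barrier in electronic energy above the separated molecules at B3LYP-D3(BJ)/def2-SVP in the gas phase on the substituted carbon at nitrogen path, 14.3 kcal/mol, is higher than that on the substituted carbon at carbon path, 12.8 kcal/mol.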